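Question: how high is the barrier for the addition of dihydrogen to `C[C-:2](C)/[NH+:1]=[N:9]/O`, giving `CC(C)NNO`, and what does the transition state look like?

On seeing the structures, the forecaster thought of a single addition of the hydrogen molecule across the two ends of a three-atom unit. As drawn, C2 bears the formal negative charge and two methyl groups, N1 in the middle bears the formal positive charge, and N9 carries the hydroxyl group. The bonds C2-Ha and N9-Hb form, and Ha-Hb breaks. The forecaster reasoned that C2 would reach for Ha while the electrons of the hydrogen molecule would be pushed toward N9. It reasoned that the hydroxyl group should make N9 readier to take up Hb. The forecaster argued that the hydrogen molecule would be a poor partner, since its bond was thought to be strong and to offer no polarity to exploit. The barrier was expected to lie above those of additions to polarised alkenes. At the transition state the hydrogen molecule should be clearly stretched, and the new bond to nitrogen should still be beyond a formed bond. The forecaster judged that bond making and bond breaking would be about equally advanced and that the charge separation would be only partly quenched. It concluded that the transition state should be central.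

To name the two molecules, partner A is `C[C-:2](C)/[NH+:1]=[N:9]/O`, which bears N1, C2 and N9, and partner B is `[H][H]`, which bears Hb and Ha. The geometry comes before the energy. In the free molecule the optimised structure has Ha-Hb at 0.76 Å at the reactant end of the path, and the saddle point shows Ha-Hb at 0.95 Å at the transition state. On this stretch, the forecast of 1.02 Å for Ha-Hb came out 0.07 Å too long, which counts as a hit. The nitrogen end of partner A is next. There the calculation places N9-Hb at 1.53 Å, against N9-Hb at 1.02 Å at the product end of the path. The blind forecast of 1.40 Å for N9-Hb at the transition state came out 0.13 Å too short, which counts as a hit. At the carbon end the saddle point has C2-Ha at 1.66 Å.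

Now the cost of reaching this geometry. As a convention, what follows is electronic energy at ωB97M-V/def2-TZVP on geometries from B3LYP-D3(BJ)/def2-SVP in the gas phase wherever nothing else is named, with each barrier counted from the complex of the two partners. Splitting the climb into parts, the calculation finds an electronic distortion energy of partner A of 22.7 kcal/mol at B3LYP-D3(BJ)/def2-SVP in the gas phase. Stretching the hydrogen molecule costs an electronic distortion energy of partner B of 10.1 kcal/mol at B3LYP-D3(BJ)/def2-SVP in the gas phase. Set against these stands an electronic interaction energy of -15.9 kcal/mol between the two distorted partners at the transition state at B3LYP-D3(BJ)/def2-SVP in the gas phase. Counted from the free molecules, this comes out as a 16.8 kcal/mol barrier in electronic energy above the separated molecules at B3LYP-D3(BJ)/def2-SVP in the gas phase. The quantity asked for is a 20.3 kcal/mol barrier in electronic energy above the complex of the two partners at ωB97M-V/def2-TZVP//B3LYP-D3(BJ)/def2-SVP in the gas phase. The blind forecast of 28.0 kcal/mol for the barrier in electronic energy above the complex of the two partners at ωB97M-V/def2-TZVP//B3LYP-D3(BJ)/def2-SVP in the gas phase came out 7.7 kcal/mol too high. Beyond the saddle point the computed path ends with a -42.2 kcal/mol reaction energy in electronic energy between the minima at the two ends of the path at ωB97M-V/def2-TZVP//B3LYP-D3(BJ)/def2-SVP in the gas phase.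

What remains is how far the bonds have come at the saddle point. For this, the charges are IAO charges and the bond orders are of Wiberg's kind, in the IAO basis, at B3LYP-D3(BJ)/def2-SVP. Ha-Hb stands at 44% of its change in bond order at the transition state, and N9-Hb stands at 40% of its change in bond order. C2-Ha stands at 36% of its change in bond order. On average the three forming and breaking bonds stand at 40% of their change in bond order. As to the place of the saddle point on the path, the blind forecast that the transition state would be central does not hold: the transition state is early.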